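The two partners are `CC(=O)[C:1]#[N+:4][O-:2]` and `O=[N+]([O-])[CH:7]=[CH2:8]`. In the one, C1 carries an acetyl group and is drawn with a triple bond to N4, which bears a formal positive charge and is bonded to O2, which bears a formal negative charge. In the other, C7 carries a nitro group and a hydrogen, and its neighbour C8 is a plain methylene end. The product is `CC(=O)[C:1]1=[N:4][O:2][CH2:8][C@H:7]1[N+](=O)[O-]`.

Which bonds must change? Reading from reactants to product, C1-C7 forms and O2-C8 forms. C1-N4 drops to a double bond. C7-C8 drops to a single bond. The nitro-bearing carbon ends up next to the acetyl-bearing carbon, and the methylene end is attached to oxygen. The product holds a ring of five atoms: C1, N4, O2, C8 and C7.

Three things are open. How does the energy run along the path? Where on it does the transition state lie? And how do the two new bonds stand relative to each other there?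

Two conventions come in ahead of any number. For the energies, the level is B3LYP-D3(BJ)/def2-SVP in the gas phase and the energies are given in electronic energy, unless something else is named; a barrier is counted from the complex of the two partners. For the bonds, bond orders are Wiberg bond orders in the IAO basis.

What do the two gaps that have to close look like on the way up? The calculation finds that at 24% of the stretch of the path in which the bonds change the electronic energy at B3LYP-D3(BJ)/def2-SVP in the gas phase is 11.9 kcal/mol above the complex of the two partners, with C1-C7 at 2.45 Å (bond order 0.12), O2-C8 at 2.33 Å (0.14).

Where is the top? According to the computed path, the transition state lies at 43% of the stretch of the path in which the bonds change. There is also a verdict on its character: judged by how far the bond changes have come, the transition state is early.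

How high is that top? The path's own level yields a barrier of 14.8 kcal/mol in electronic energy above the complex of the two partners at B3LYP-D3(BJ)/def2-SVP in the gas phase. A single-point energy on the same geometry leads to a barrier of 17.3 kcal/mol in electronic energy above the complex of the two partners at ωB97M-V/def2-TZVP//B3LYP-D3(BJ)/def2-SVP in the gas phase.

How do the two new bonds compare at the saddle point? In the optimised structure, O2-C8 and C1-C7 are about equally far along at the transition state. The reacting atoms there form a ring of five atoms.

Does the path pause anywhere between the partners and the ring? On this, the path has a single stage.

What remains to look at is the product end, where the two contacts have the lengths of ring bonds and the energy is counted against the same complex as above. Close to the end of the stretch, at 97% of the stretch of the path in which the bonds change the electronic energy at B3LYP-D3(BJ)/def2-SVP in the gas phase is 22.8 kcal/mol below the complex of the two partners, with C1-C7 at 1.63 Å (bond order 0.92), O2-C8 at 1.58 Å (0.85).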